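The groups at the reacting atoms come straight off the drawing: `CC[N+:8](=[CH2:1])[O-:7].C/[N:6]=[CH:2]/CC(F)F>>CC[N:8]1[CH2:1][N:6](C)[C@@H:2](CC(F)F)[O:7]1`. As drawn, from left to right, this step is a 1,3-dipolar cycloaddition of a nitrone to an imine.

In the nitrone, C1 is a bare methylene end: two hydrogens and a double bond to N8. N8 carries the ethyl group and a formal plus charge, and O7 hangs on N8 with a formal minus charge. That gives C1, N8 and O7 as the three reacting atoms on this side. The imine brings the other two, N6 and C2, drawn as the E isomer. N6 carries a methyl group. C2 carries one hydrogen and a methylene link to a difluoromethyl group, so both fluorines sit two carbons along from C2 and neither stands on a reacting atom.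

Now the connections. Two bonds form: C1-N6 joins the methylene end of the nitrone to the imine nitrogen, and O7-C2 joins the nitrone oxygen to the imine carbon. The carbon end of the nitrone therefore pairs with the nitrogen of the imine, and the oxygen end pairs with the carbon. C1-N8 drops to a single bond. N6-C2 drops to a single bond.

What is new in the product is a neutral ring of five members, closed by those two new bonds and holding both nitrogens and the oxygen. The formal charges are gone, and C2 is now a stereocentre bearing O7, N6, a hydrogen and the fluorinated side chain.

Gas phase, electronic energies, barriers from the separated molecules; the geometries come from B3LYP-D3(BJ)/def2-SVP. Between B3LYP/def2-SVP and B3LYP-D3(BJ)/def2-SVP this step's barrier moves by -7.8 kcal/mol: from 10.6 kcal/mol to 2.8 kcal/mol. For that change the class's median is -8.0 kcal/mol over 56 steps computed alike; eight of ten lie between -9.1 kcal/mol and -6.7 kcal/mol; this step lies inside that span. What to allow for on a next step of this class computed alike: 1.3 kcal/mol around the barrier at B3LYP/def2-SVP with the class's median added, as in eight of ten or more of these steps. On this step itself 10.6 kcal/mol with the median added gives 2.6 kcal/mol, 0.2 kcal/mol from the 2.8 kcal/mol at B3LYP-D3(BJ)/def2-SVP: within that allowance; taken as it is, the barrier at B3LYP/def2-SVP misses that at B3LYP-D3(BJ)/def2-SVP by 7.8 kcal/mol; this step is itself among the 56 steps counted.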